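Bonds to make and break, read straight from the labelled drawing: `C/[C:6]([CH3:5])=[CH:2]/[CH:4]=[N:3]/c1ccoc1>>C[C:6](=[CH2:5])/[CH:2]=[CH:4]\[NH:3]c1ccoc1`. The step drawn here, read from left to right, is a [1,5] sigmatropic shift of hydrogen from a methyl group, cis to the imine carbon and facing the lone pair of nitrogen, to the nitrogen of a 1-azadiene, giving a dienamine.

The left-hand molecule is an unsaturated imine, with double bonds at C4-N3 and C6-C2 and a single bond at C2-C4. The right-hand molecule is its isomer, with double bonds at C5-C6 and C2-C4 and a nitrogen that now carries a hydrogen. New on the product side is H5-N3; gone is H5-C5. As drawn, one bond forms and one breaks, and H5 is the atom that leaves C5 for N3. C4-N3 drops to a single bond. C2-C4 rises to a double bond. C6-C2 drops to a single bond. C5-C6 rises to a double bond. C5 starts as a methyl carbon with three hydrogens, H5 among them, and ends as a methylene end with two. C6 carries a second methyl group, unlabelled, on both sides. N3 starts with no hydrogen and carries a furan ring, attached through a ring carbon that has no bond to the ring oxygen. On the left, the C4-N3 double bond is drawn with C2 and the furan ring trans. On the right, the C2-C4 double bond is drawn with C6 and N3 cis.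

The geometries, the harmonic frequencies and the energies all come from one level, B3LYP-D3(BJ)/def2-SVP in the gas phase; throughout this class one molecule becomes another; both reaction energies are differences between the reactant and the product, each at its lowest located minimum, product side less reactant side. This step's reaction energy: 4.6 kcal/mol in electronic energy, 5.3 kcal/mol with zero-point energy; the correction is +0.7 kcal/mol. The correction is a change in zero-point energy, the energy that every vibration keeps even at absolute zero: no molecule is gained or lost here, so the correction reflects stiffer or softer vibrations, not more or fewer of them. Across all classes, over 14,077 computed steps in which one molecule becomes another (none larger than 26 non-hydrogen atoms), the correction has a median of 0.0 kcal/mol, and four in five lie between -0.9 kcal/mol and +1.8 kcal/mol; for any such step of a class not counted here the electronic reaction energy stands as the estimate; margin 1.8 kcal/mol. Counting this class alone, 71 steps give a median correction of +0.9 kcal/mol, four in five between +0.8 kcal/mol and +1.2 kcal/mol; the step told here stands under that range. With the class known, add 0.9 kcal/mol to a further step's electronic reaction energy to get the one with zero-point energy, with a margin of 0.3 kcal/mol, that range's farthest reach from its median; what the margin covers is the correction's spread, not the error of a reaction energy. On this step the coarser rule adds nothing: 4.6 kcal/mol against 5.3 kcal/mol computed, 0.7 kcal/mol apart, inside the coarser rule's margin of 1.8 kcal/mol. By the class's median, 4.6 kcal/mol plus 0.9 kcal/mol, the estimate for this step is 5.5 kcal/mol: a gap of 0.2 kcal/mol to the computed 5.3 kcal/mol, inside the class's margin of 0.3 kcal/mol; on this step the class's rule is the closer of the two; since the class's margin is the longer side of the class's range, a step beyond the end nearer the median can still lie inside that margin.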